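`Br[c:4]1[cH:7][cH:5]o[cH:3]1.N#C/[CH:8]=[CH:6]/C(F)(F)F`

What does the one group on C6 do to the barrier of this ring closure?

Start with what can be read off the drawings. Both reactions join the same furan, `Br[c:4]1[cH:7][cH:5]o[cH:3]1`, to a partner with a double bond between C6 and C8. In `N#C/[CH:8]=[CH:6]/C(F)(F)F` the group on C6 is trifluoromethyl; in `CO/[CH:6]=[CH:8]/C#N` it is methoxy. C8 carries the cyano group in both. Two bonds form, C5-C6 and C3-C8, and the product, drawn for the trifluoromethyl member as `N#C[C@@H:8]1[C@@H:6](C(F)(F)F)[C@@H:5]2[CH:7]=[C:4](Br)[C@H:3]1O2`, has the oxygen bridging C3 and C5. In the same step C6-C8 drops to a single bond, C4-C3 and C5-C7 drop to single bonds, and C7-C4 rises to a double bond. The varied group sits on an atom that gains a bond, and its neighbour C8 gains a bond as well.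

Four things have to be known before anyone can speak of what this group does. How high is the barrier in each member? How far has C5-C6, the bond at the changed atom, come at the transition state? What happens at C3-C8, one atom away from the group? Where does each reaction end?

The barrier comes first, and a barrier needs a stated footing: the level is ωB97M-V/def2-TZVP//B3LYP-D3(BJ)/def2-SVP in the gas phase and the energies are given in electronic energy, unless something else is named; a barrier is counted from the separated molecules. In the calculation, going from the trifluoromethyl member to the methoxy member raises the barrier in electronic energy above the separated molecules at ωB97M-V/def2-TZVP//B3LYP-D3(BJ)/def2-SVP in the gas phase by 12.0 kcal/mol, from 16.1 kcal/mol to 28.1 kcal/mol.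

That is one number from two saddle points, and each has to be inspected on its own. In each member the reacting atoms form a ring of six atoms, and the shape is endo. How far a bond has moved needs a measure as well: bond orders are Wiberg bond orders in the IAO basis, at B3LYP-D3(BJ)/def2-SVP.

The group stands on C6. The bond to ask about now is C5-C6. Here C5-C6 has covered 50% of the way to its product bond order at the transition state of the trifluoromethyl member, and C5-C6 has covered 55% of the way to its product bond order at the transition state of the methoxy member.

What of the other new bond, and of the balance between the two? The calculation answers both together: the two members are about the same in the mean share of their change in bond order that the two forming bonds have made, the share of its change in bond order that C3-C8 has made and the synchronicity, all at the transition state. And where does each saddle point stand on its path? Here the transition state is central in both members.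

A sceptic still wants the end of the step, which is a separate quantity from its barrier. Comparing the two sides of each reaction, the reaction energy in electronic energy between the separate, relaxed molecules of the two sides at ωB97M-V/def2-TZVP//B3LYP-D3(BJ)/def2-SVP in the gas phase for the methoxy member, -9.4 kcal/mol, is higher than that for the trifluoromethyl member, -19.0 kcal/mol.

One check remains: how much of the barrier comparison hangs on the method behind the energies? With the method used for the geometries, the barrier in electronic energy above the separated molecules at B3LYP-D3(BJ)/def2-SVP in the gas phase for the methoxy member, 24.7 kcal/mol, is higher than that for the trifluoromethyl member, 12.2 kcal/mol.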